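What sits on or next to the reacting atoms? The step as drawn is `c1ccc([N+:9](=[CH2:7])[O-:2])cc1.C=CC[CH:1]=[CH2:8]>>C=CC[C@@H:1]1[O:2][N:9](c2ccccc2)[CH2:7][CH2:8]1`. In `[CH2:7]=[N+:9]([O-:2])c1ccccc1`, the phenyl ring stands on N9, next to both O2 and C7, and C7 is a bare methylene end. In `C=CC[CH:1]=[CH2:8]`, C8 is a bare methylene end and C1 carries the allyl chain. Which bonds must change? Two bonds form, C7-C8 and O2-C1. C7-N9 drops to a single bond, and C8-C1 drops to a single bond. The product `C=CC[C@H]1CCN(c2ccccc2)O1` holds a five-membered ring. The step drawn here, read from left to right, is a 1,3-dipolar cycloaddition of a nitrone to an alkene. The saddle point of this path is the exo one.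

What should the structures alone lead one to think? The forecaster reasoned that the small unsubstituted carbon end of the dipole would lower the barrier somewhat. It assumed that the phenyl group would stabilise the reactant and raise the barrier slightly. On the energy of the whole step, the forecaster argued that two new single bonds replacing two pi bonds should outweigh the lost conjugation of the nitrone.

Any number needs a convention first: energies are given in electronic energy at ωB97M-V/def2-TZVP//B3LYP-D3(BJ)/def2-SVP in the gas phase and a barrier is counted from the separated molecules, unless something else is named. How high, then, is the saddle point? The calculation gives a barrier of 8.0 kcal/mol in electronic energy above the separated molecules at ωB97M-V/def2-TZVP//B3LYP-D3(BJ)/def2-SVP in the gas phase. The blind forecast of 14.0 kcal/mol for the barrier in electronic energy above the separated molecules at ωB97M-V/def2-TZVP//B3LYP-D3(BJ)/def2-SVP in the gas phase came out 6.0 kcal/mol too high.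

A sceptic asks next whether that figure depends on the kind of energy. Next comes a barrier of 9.4 kcal/mol in electronic energy with zero-point energy above the separated molecules at ωB97M-V/def2-TZVP//B3LYP-D3(BJ)/def2-SVP in the gas phase. Enthalpy brings a barrier of 8.9 kcal/mol in enthalpy above the separated molecules at ωB97M-V/def2-TZVP//B3LYP-D3(BJ)/def2-SVP in the gas phase. The free energy of activation is the difference in free energy between the transition state and its starting point, at a given temperature and standard state. The first such figure is a barrier of 21.2 kcal/mol in free energy (harmonic, 1 atm) above the separated molecules at ωB97M-V/def2-TZVP//B3LYP-D3(BJ)/def2-SVP in the gas phase. A change of standard state brings a barrier of 19.3 kcal/mol in free energy (harmonic, 1 M) above the separated molecules at ωB97M-V/def2-TZVP//B3LYP-D3(BJ)/def2-SVP in the gas phase. The treatment of the low modes is a further choice, and it yields a barrier of 22.5 kcal/mol in free energy (low modes after Grimme, 1 atm) above the separated molecules at ωB97M-V/def2-TZVP//B3LYP-D3(BJ)/def2-SVP in the gas phase. With both choices made, the count arrives at a barrier of 20.6 kcal/mol in free energy (low modes after Grimme, 1 M) above the separated molecules at ωB97M-V/def2-TZVP//B3LYP-D3(BJ)/def2-SVP in the gas phase.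

Must the count start from the separated molecules? The two partners also form a complex at the reactant end of the path, and that minimum offers a barrier of 12.3 kcal/mol in electronic energy above the complex of the two partners at ωB97M-V/def2-TZVP//B3LYP-D3(BJ)/def2-SVP in the gas phase. On the same zero, the last free-energy treatment has a barrier of 14.8 kcal/mol in free energy (low modes after Grimme, 1 M) above the complex of the two partners at ωB97M-V/def2-TZVP//B3LYP-D3(BJ)/def2-SVP in the gas phase. How far apart do the two zeros lie? Counted from the complex of the two partners the barrier in electronic energy at B3LYP-D3(BJ)/def2-SVP in the gas phase is 6.1 kcal/mol higher than counted from the separated molecules. The depth of the complex is no sharp number here: in a double-zeta basis close partners borrow each other's basis functions, and that lowers both the complex and the transition state by a few kcal/mol against the separated molecules.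

Where does the step lead? The path ends with a -37.3 kcal/mol reaction energy in electronic energy between the minima at the two ends of the path at ωB97M-V/def2-TZVP//B3LYP-D3(BJ)/def2-SVP in the gas phase. The calculation also holds a -33.2 kcal/mol reaction energy in electronic energy between the minima at the two ends of the path at B3LYP-D3(BJ)/def2-SVP in the gas phase. The two sides show a -40.0 kcal/mol reaction energy in electronic energy between the separate, relaxed molecules of the two sides at ωB97M-V/def2-TZVP//B3LYP-D3(BJ)/def2-SVP in the gas phase. The blind forecast of -30.0 kcal/mol for the reaction energy in electronic energy between the separate, relaxed molecules of the two sides at ωB97M-V/def2-TZVP//B3LYP-D3(BJ)/def2-SVP in the gas phase came out 10.0 kcal/mol too high.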